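`FC(F)[C:1](C(F)F)=[O+:4][O-:5].[OH2:2]`

Which bonds have to be made and broken among C1, O2, O5 and H2 in `FC(F)[C:1](C(F)F)=[O+:4][O-:5].[OH2:2]>>FC(F)[C:1](C(F)F)([O:4][OH:5])[OH:2]`? The step drawn here, read from left to right, is an addition of the O-H bond of a single water or alcohol molecule across a carbonyl oxide, computed in the gas phase. Two bonds form and one breaks: C1-O2 and O5-H2 are new on the product side, and O2-H2 is gone. On the left stands the carbonyl oxide `[O-:5][O+:4]=[C:1](C(F)F)C(F)F`, a neutral molecule drawn with charges: C1 carries a double bond to O4, O4 bears the formal plus charge, and O5, bonded to O4 and to nothing else, bears the formal minus charge. C1 also carries two difluoromethyl groups, each a carbon with two fluorines and one hydrogen. Its partner is one water molecule, `[OH2:2]`, with O2 bonded to H2 and to a second hydrogen. On the right stands one neutral molecule, `[OH:5][O:4][C:1]([OH:2])(C(F)F)C(F)F`. In it C1-O4 drops to a single bond, and C1 has four single bonds: to the two difluoromethyl carbons, to O2 and to O4. O2, with its remaining hydrogen, is a hydroxyl group on C1. H2 passes from O2 to O5, which ends the chain C1-O4-O5-H2 as a hydroperoxy group. The product carries no formal charge on any atom. All energies are electronic energies in the gas phase; the geometries come from B3LYP-D3(BJ)/def2-SVP and stay the same at both levels; each reaction energy is taken between the separate, relaxed molecules of the two sides. At B3LYP-D3(BJ)/def2-SVP this step's reaction energy is -59.0 kcal/mol; at B3LYP-D3(BJ)/def2-TZVP it is -48.7 kcal/mol: a shift of +10.3 kcal/mol. In this class, with 95 steps counted, the median shift is +8.8 kcal/mol and eight of ten fall between +6.6 kcal/mol and +10.3 kcal/mol; among those counted, this step lies at the upper end of that span. Given a further step of the class, the class's rule gives its reaction energy at B3LYP-D3(BJ)/def2-TZVP as the one at B3LYP-D3(BJ)/def2-SVP plus 8.8 kcal/mol; the margin is 2.2 kcal/mol, as far as that span reaches from the median; it is the shift's spread that the margin measures: how near either level comes to the true value is another matter. On this step: -59.0 kcal/mol plus 8.8 kcal/mol gives -50.2 kcal/mol, against -48.7 kcal/mol at B3LYP-D3(BJ)/def2-TZVP, 1.5 kcal/mol away, inside the margin. B3LYP-D3(BJ)/def2-TZVP puts this step's reaction energy too high: on the same geometries ωB97M-V/def2-TZVP gives -57.9 kcal/mol.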